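Two methoxy groups and a methyl group stand next to the reacting atoms in `CO[C:3]1=[CH:11][C@H:7]2[O:4][C:9](=O)[C@@H:8]1[C:6](OC)=[C:10]2C>>CO[c:3]1[cH:11][cH:7][c:10](C)[c:6](OC)[cH:8]1.O=[C:9]=[O:4]`. In the reactant, C8 and C7 each carry one hydrogen. C8 is bonded to C3, which bears one methoxy group, and to C6, which bears the other. C7 is bonded to C11, which bears a hydrogen, and to C10, which bears the methyl group. C3 is double-bonded to C11, and C6 is double-bonded to C10. A cyclic ester unit forms a third link between C8 and C7: the carbonyl carbon C9 is attached to C8, and O4 joins C9 to C7. In the reaction, C8-C9 and C7-O4 break, and O4-C9 rises to a double bond as this unit leaves as carbon dioxide. In the carbon ring, C8-C3, C8-C6, C11-C7 and C7-C10 gain double-bond character, while C3-C11 and C6-C10 give up part of theirs. The six carbon atoms that remain make up a benzene ring. Each of its former attachment points, C8 and C7, now bears a hydrogen and two ring carbons.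

We have computed 47 reactions of this reaction's class ourselves and counted them into a card (a summary in numbers, counted over reactions of one class); as drawn, each of them is a retro-Diels-Alder loss of carbon dioxide from the bicyclic adduct of a 2-pyrone and an alkyne; all of them start from the adduct of 2-pyrone, or a 2-pyrone with one group at position 3, 4, 5 or 6, and a disubstituted alkyne; in all they have 11 to 15 non-hydrogen atoms. All energies here are electronic, at ωB97M-V/def2-TZVP//B3LYP-D3(BJ)/def2-SVP in the gas phase, and a barrier is measured from the minimum at the reactant end of the path. 19.2 kcal/mol is the card's median barrier, and 16.9 kcal/mol to 21.3 kcal/mol holds eight of ten of its barriers. Tried on its own members, each left out in turn, the median of the others misses the calculated barrier by 1.9 kcal/mol on the mean; 68% of these estimates lie within two kcal/mol. Without this reaction in the count the card's median, its estimate, is 19.3 kcal/mol. The calculation on this reaction itself puts the barrier at 13.8 kcal/mol. The range of eight in ten of the card's barriers has this one under its lower end. The estimate stands 5.5 kcal/mol too high, which is larger than the 1.9 kcal/mol that the card errs by on the mean. At the saddle point, for C8-C9 eight of ten of the card's reactions have 1.67 Å to 1.81 Å, the card estimates 1.74 Å, and the calculation gives 1.66 Å; for C7-O4 eight of ten of the card's reactions have 1.88 Å to 1.96 Å, the card estimates 1.93 Å, and the calculation gives 1.92 Å.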